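On the board we have `O=[C:7]1[C@H:2]2[CH:4]=[CH:9][C@@:6](c3ccccc3)([O:10]1)[C:1](Cl)=[CH:3]2>>O=[C:7]=[O:10].Cl[c:1]1[c:6](-c2ccccc2)[cH:9][cH:4][cH:2][cH:3]1`, and we begin with what sits on the reacting atoms. C6 carries the phenyl group and O10. Its neighbour C1 carries the chlorine. C2 carries a hydrogen and C7, and C7 carries the carbonyl oxygen and O10. The bonds C2-C7 and C6-O10 break. The bridge of C7 and O10 leaves as `O=C=O`, and the six-membered ring of C1, C2, C3, C4, C9 and C6 remains as the ring bearing chlorine in `Clc1ccccc1-c1ccccc1`.

As drawn, from left to right, this step is a retro-Diels-Alder loss of carbon dioxide from the bicyclic adduct of a 2-pyrone and an alkyne.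

How hard should this be? The forecaster reasoned that the bridge should leave readily because the departing fragment would already be a highly stable linear molecule. It reasoned that C6-O10 should loosen easily because C6 would be a tertiary benzylic bridgehead. The forecaster argued that the gain from the aromatic ring and the two carbon-oxygen double bonds should carry the products below the reactant.

Now we need a common footing: energies are given in electronic energy at ωB97M-V/def2-TZVP//B3LYP-D3(BJ)/def2-SVP in the gas phase, unless something else is named, and a barrier is counted from the reactant at its lowest located minimum. On that footing, the saddle point stands at a barrier of 17.4 kcal/mol in electronic energy above the reactant at its lowest located minimum at ωB97M-V/def2-TZVP//B3LYP-D3(BJ)/def2-SVP in the gas phase. As for the height of the climb, the blind forecast of 25.0 kcal/mol for the barrier in electronic energy above the reactant at its lowest located minimum at ωB97M-V/def2-TZVP//B3LYP-D3(BJ)/def2-SVP in the gas phase was 7.6 kcal/mol too high.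

Let us stay at this one saddle point and change the kind of energy. With zero-point energy we reach a barrier of 16.0 kcal/mol in electronic energy with zero-point energy above the reactant at its lowest located minimum at ωB97M-V/def2-TZVP//B3LYP-D3(BJ)/def2-SVP in the gas phase. The enthalpy of activation is the difference in enthalpy between the saddle point and the reactant, which is the electronic energy difference plus the zero-point and thermal terms. Here the calculation has a barrier of 16.1 kcal/mol in enthalpy above the reactant at its lowest located minimum at ωB97M-V/def2-TZVP//B3LYP-D3(BJ)/def2-SVP in the gas phase. Free energy comes next, with a barrier of 15.8 kcal/mol in free energy (harmonic, 1 atm) above the reactant at its lowest located minimum at ωB97M-V/def2-TZVP//B3LYP-D3(BJ)/def2-SVP in the gas phase. The low modes enter with a barrier of 15.8 kcal/mol in free energy (low modes after Grimme, 1 atm) above the reactant at its lowest located minimum at ωB97M-V/def2-TZVP//B3LYP-D3(BJ)/def2-SVP in the gas phase. The standard state is the next switch, with a barrier of 15.8 kcal/mol in free energy (harmonic, 1 M) above the reactant at its lowest located minimum at ωB97M-V/def2-TZVP//B3LYP-D3(BJ)/def2-SVP in the gas phase. With both of these switches made, we write a barrier of 15.8 kcal/mol in free energy (low modes after Grimme, 1 M) above the reactant at its lowest located minimum at ωB97M-V/def2-TZVP//B3LYP-D3(BJ)/def2-SVP in the gas phase.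

Now we hold the structures still and change the method. Keeping the structures of the saddle point and of the minima on both sides as B3LYP-D3(BJ)/def2-SVP gave them, the barrier in electronic energy above the reactant at its lowest located minimum in the gas phase is 12.5 kcal/mol at B3LYP-D3(BJ)/def2-SVP, 17.9 kcal/mol at M06-2X/def2-TZVP, 16.2 kcal/mol at PBE0-D3(BJ)/def2-SVP, 14.7 kcal/mol at PBE0-D3(BJ)/def2-TZVP and 17.4 kcal/mol at ωB97M-V/def2-TZVP. Taking the methods one at a time, in electronic energy in the gas phase, the change from B3LYP-D3(BJ)/def2-SVP to M06-2X/def2-TZVP//B3LYP-D3(BJ)/def2-SVP raises the barrier, counted from the reactant at its lowest located minimum, by 5.4 kcal/mol. Next, in electronic energy in the gas phase, the change from B3LYP-D3(BJ)/def2-SVP to PBE0-D3(BJ)/def2-SVP//B3LYP-D3(BJ)/def2-SVP raises the barrier, counted from the reactant at its lowest located minimum, by 3.7 kcal/mol, and in electronic energy in the gas phase, the change from B3LYP-D3(BJ)/def2-SVP to PBE0-D3(BJ)/def2-TZVP//B3LYP-D3(BJ)/def2-SVP raises the barrier, counted from the reactant at its lowest located minimum, by 2.2 kcal/mol.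

Solvent goes on the board last. Going from the gas phase to a conductor-like polarizable continuum model of acetonitrile at B3LYP-D3(BJ)/def2-SVP, in electronic energy, lowers the barrier, counted from the reactant at its lowest located minimum, by 1.9 kcal/mol, and going from the gas phase to the SMD (solvation model based on density) continuum model of acetonitrile at B3LYP-D3(BJ)/def2-SVP, in electronic energy, lowers the barrier, counted from the reactant at its lowest located minimum, by 1.5 kcal/mol. Going from the gas phase to a conductor-like polarizable continuum model of toluene at B3LYP-D3(BJ)/def2-SVP, in electronic energy, moves the barrier, counted from the reactant at its lowest located minimum, by 1.0 kcal/mol, which counts as about the same. Going from the gas phase to the SMD (solvation model based on density) continuum model of toluene at B3LYP-D3(BJ)/def2-SVP, in electronic energy, moves the barrier, counted from the reactant at its lowest located minimum, by 0.8 kcal/mol, which counts as about the same.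

Where does the step lead? The path shows a -48.9 kcal/mol reaction energy in electronic energy between the minima at the two ends of the path at ωB97M-V/def2-TZVP//B3LYP-D3(BJ)/def2-SVP in the gas phase. Its two minima also have a -55.3 kcal/mol reaction energy in electronic energy between the minima at the two ends of the path at B3LYP-D3(BJ)/def2-SVP in the gas phase. The separate molecules show a -45.4 kcal/mol reaction energy in electronic energy between the separate, relaxed molecules of the two sides at ωB97M-V/def2-TZVP//B3LYP-D3(BJ)/def2-SVP in the gas phase. The blind forecast of -47.0 kcal/mol for the reaction energy in electronic energy between the separate, relaxed molecules of the two sides at ωB97M-V/def2-TZVP//B3LYP-D3(BJ)/def2-SVP in the gas phase was 1.6 kcal/mol too low, which counts as a hit.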